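In `C[N:6](C)[C@@:2]1(CC=O)[N:4]=[N:7]1>>C[N:6](C)[C:2]CC=O.[N:4]#[N:7]`, the bonds that have to be broken are C2-N4 and C2-N7. The step drawn here, read from left to right, is a loss of dinitrogen from a diazirine to a carbene. The reactant `C[N:6](C)[C:2]1(CC=O)[N:4]=[N:7]1` holds a three-membered ring of one carbon and two nitrogens. C2 is the ring carbon; N4 and N7 are the ring nitrogens. Beyond the ring, C2 carries a dimethylamino group through N6 and a methylene that leads to an aldehyde group. The product side holds two molecules. In the carbene `C[N:6](C)[C:2]CC=O`, C2 is the divalent carbon, with two non-bonding electrons and neither nitrogen of the former ring attached. Dinitrogen `[N:4]#[N:7]` consists of N4 and N7 alone. Neither side carries a formal charge as drawn. N4-N7, drawn double in the ring, is drawn triple in dinitrogen, and that third link is the one new bond of the product side. The geometries, the harmonic frequencies and the energies all come from one level, B3LYP-D3(BJ)/def2-SVP in the gas phase; throughout this class one molecule becomes two; each reaction energy is the difference between the separate, relaxed molecules of the two sides: what the product side has, less what the reactant side has. The electronic reaction energy of this step, -15.6 kcal/mol, becomes -18.6 kcal/mol with zero-point energy: the correction amounts to -3.0 kcal/mol. Zero-point energy is what vibrations hold even at absolute zero; where one molecule splits, some of its vibrations turn into translation and rotation of the two parts, which takes from the product side's zero-point energy. Class aside, over 8,144 computed steps in which one molecule becomes two, none larger than 24 non-hydrogen atoms, -3.8 kcal/mol is the median correction, and from -5.0 kcal/mol to -2.4 kcal/mol lie four in five; for any such step of a class not counted here: take 3.8 kcal/mol off its electronic reaction energy; margin 1.4 kcal/mol. For the 107 steps counted in this class alone the correction has a median of -4.1 kcal/mol and spans -4.4 kcal/mol to -3.2 kcal/mol in four cases of five; this step lies over that range. For a further step of the class: take 4.1 kcal/mol off its electronic reaction energy to obtain the one with zero-point energy; margin 0.9 kcal/mol, as far as that range reaches from the median; both margins are on the correction between the two kinds of energy, neither on the level's own error. Here the rule by the count of molecules yields -19.4 kcal/mol and the calculation -18.6 kcal/mol: a gap of 0.8 kcal/mol, inside that rule's margin of 1.4 kcal/mol. The class's rule on this step: -15.6 kcal/mol less 4.1 kcal/mol gives -19.7 kcal/mol, 1.1 kcal/mol from the computed -18.6 kcal/mol, outside the class's margin of 0.9 kcal/mol; the nearer estimate is the coarser one. On the same geometries the more reliable ωB97M-V/def2-TZVP gives this step an electronic reaction energy of -21.9 kcal/mol.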